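Let us begin with what the forecaster could see: the structures, the bonds that change, the level, the medium and the question asked. It could see no number of any calculation, neither a distance nor an energy. So we put the same drawing on the board, and the step as drawn is `C[S@:5](=[O:8])[C:6](C)(C)[CH2:3]c1c(F)c(F)c(F)c(F)c1F>>C[S:5][OH:8].C[C:6](C)=[CH:3]c1c(F)c(F)c(F)c(F)c1F`.

As drawn, from left to right, this step is a sulfoxide syn elimination.

We read it from the left. The sulfur S5 carries a methyl group, the oxygen O8 and the carbon C6. C6 bears two methyl groups and is joined to C3. C3 holds H3, a second hydrogen and a pentafluorophenyl ring. On the right we have two molecules. One has S5 bonded to a methyl group and to O8, with the former H3 now on O8. The other has the two methyl groups on C6 and the ring still on C3. Reading across, H3-O8 forms, while H3-C3 and C6-S5 break, C3-C6 rises to a double bond, and S5-O8 drops to a single bond.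

What would someone with only this drawing say? The forecaster reasoned that O8 would pull H3 off C3 as C6-S5 lets go. The forecaster thought that C6, a tertiary carbon, should hold a weak bond to S5. It argued that cationic character growing on C6 should ease the stretching of that bond. It reasoned that the pentafluorophenyl ring should make H3 acidic and should ease the negative charge growing on C3. The forecaster expected both effects to push the barrier down. It expected the cyclic constraint to keep the barrier from going lower still. For the transition state the forecaster pictured H3 in transit between C3 and O8. It expected a stretched H3-C3 and a lengthened C6-S5 that would be still unbroken. It concluded that the transition state would sit near the middle of the path.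

Now to the calculation. The saddle point on this path has a single imaginary frequency of 1067i cm-1. In that motion H3-O8 makes up 51% of the stretching of the three forming and breaking bonds in the imaginary mode, and H3-C3 makes up 48% of the stretching of the three forming and breaking bonds in the imaginary mode. Alongside them, C6-S5 makes up 0% of the stretching of the three forming and breaking bonds in the imaginary mode.

Take the bond that holds the migrating hydrogen on carbon. The optimised structures have an H3-C3 distance of 1.10 Å at the reactant end of the path and an H3-C3 distance of 1.33 Å at the transition state. The forecast of 1.35 Å for H3-C3 was 0.02 Å too long, which counts as a hit.

Now we look at the bond from carbon to sulfur, where the calculation has a C6-S5 distance of 1.90 Å at the reactant end of the path and a C6-S5 distance of 2.45 Å at the transition state. Here the forecast of 2.25 Å for C6-S5 was 0.20 Å too short.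

On the oxygen side we find an H3-O8 distance of 1.28 Å, and the path ends with an H3-O8 distance of 0.97 Å at the product end of the path. The saddle point also has an angle H3-C3-C6-S5 of -5° at the transition state.

We turn to how far each bond has come, and we fix our terms for that: by bond order is meant the Wiberg bond order in the IAO basis, by charge the IAO charge, at B3LYP-D3(BJ)/def2-SVP. The two breaking bonds show H3-C3 with a bond order of 0.47 at the transition state and C6-S5 with a bond order of 0.40. The bond order of C6-S5 at the transition state, 0.40, is smaller than that of H3-C3, 0.47. The new bonding shows H3-O8 with a bond order of 0.41 at the transition state and C3-C6 with a bond order of 1.26. At the sulfur the calculation has 1.00 e on S5 at the reactant end of the path and 0.63 e on S5 at the transition state. At the oxygen it has -0.88 e on O8 at the reactant end of the path and -0.69 e on O8 at the transition state.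

Next we put the bond orders on a common scale. H3-O8 has covered 49% of the way to its product bond order, and H3-C3 has covered 51% of the way to its product bond order. For the third bond, C6-S5 has covered 50% of the way to its product bond order. The three forming and breaking bonds have made 50% of their change in bond order on average. At the transition state, H3-O8, H3-C3 and C6-S5 are about equally far along. The blind forecast that the transition state would be central holds: the transition state is central.

That leaves the energies, and we fix the convention now: unless something else is named, an energy here is a free energy (low modes after Grimme, 1 M) at ωB97M-V/def2-TZVP on geometries from B3LYP-D3(BJ)/def2-SVP in the gas phase and a barrier is counted from the minimum at the reactant end of the path. Across the whole step the calculation has a 6.6 kcal/mol reaction energy at ωB97M-V/def2-TZVP//B3LYP-D3(BJ)/def2-SVP in the gas phase, in free energy (low modes after Grimme, 1 M), between the minima at the two ends of the path.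

Last comes the climb to the saddle point. With the saddle point and the minima on both sides kept as optimised at B3LYP-D3(BJ)/def2-SVP, the barrier in free energy (low modes after Grimme, 1 M) above the minimum at the reactant end of the path in the gas phase comes to 17.0 kcal/mol at B3LYP-D3(BJ)/def2-SVP, 25.4 kcal/mol at M06-2X/6-31G(d), 28.6 kcal/mol at M06-2X/def2-TZVP, 24.7 kcal/mol at ωB97X-D/6-311+G(d,p) and 29.9 kcal/mol at ωB97M-V/def2-TZVP. The blind forecast of 25.0 kcal/mol for the barrier in free energy (low modes after Grimme, 1 M) above the minimum at the reactant end of the path at ωB97M-V/def2-TZVP//B3LYP-D3(BJ)/def2-SVP in the gas phase was 4.9 kcal/mol too low.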